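I start with the drawing: `C/[CH:3]=[CH:5]/[CH2:1][O:8]/[CH:6]=[CH:4]/Cc1ccccc1>>C[C@@H:3]([CH:5]=[CH2:1])[C@H:4](Cc1ccccc1)[CH:6]=[O:8]`. On the left, C3 carries a methyl group and has a double bond to C5. C5 is joined to C1, a methylene carbon, and C1 is bonded to O8. O8 is bonded to C6, and C6 has a double bond to C4. C4 carries a benzyl group. The phenyl ring of that group stays as it is on both sides.

Now the right side. C3 keeps its methyl group and C4 keeps its benzyl group, but these two carbons are now bonded to each other. So C4-C3 forms. O8 has lost its link to C1, so O8-C1 breaks. One bond forms and one breaks. C6-O8 rises to a double bond, and C6 is now an aldehyde carbon. C1-C5 rises to a double bond, and those two carbons are now a vinyl group on C3. C4-C6 drops to a single bond. C5-C3 drops to a single bond. C3 and C4 each end up with four different groups, and the drawing fixes the configuration at both.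

As drawn, from left to right, this step is a Claisen-type [3,3]-sigmatropic rearrangement of an allyl vinyl or allyl aryl ether, sulfide or amine.

I need the geometry next. The saddle point and the minima on both sides were optimised at B3LYP-D3(BJ)/def2-SVP. At the saddle point the six reacting atoms form a ring, and that ring has the shape of a boat. Every other level is a single point on those geometries. How high is the barrier at the geometry's own level? What does each other level do to that number? And what happens to the reaction energy?

Unless something else is named, barriers are counted from the reactant at its lowest located minimum and given in electronic energy, in the gas phase, at B3LYP-D3(BJ)/def2-SVP.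

I take the shifts before any barrier, one name at a time. I begin with the geometry's own functional and a second basis set: from B3LYP-D3(BJ)/def2-SVP to B3LYP-D3(BJ)/6-31G(d)//B3LYP-D3(BJ)/def2-SVP the barrier, counted from the reactant at its lowest located minimum, falls by 1.4 kcal/mol; both barriers are in electronic energy in the gas phase. Now I change the functional and take two basis sets in turn. From B3LYP-D3(BJ)/def2-SVP to M06-2X/6-311+G(d,p)//B3LYP-D3(BJ)/def2-SVP the barrier, counted from the reactant at its lowest located minimum, rises by 7.5 kcal/mol; both barriers are in electronic energy in the gas phase. From B3LYP-D3(BJ)/def2-SVP to M06-2X/def2-TZVP//B3LYP-D3(BJ)/def2-SVP the barrier, counted from the reactant at its lowest located minimum, rises by 8.9 kcal/mol; both barriers are in electronic energy in the gas phase. One more functional remains, again with two basis sets. From B3LYP-D3(BJ)/def2-SVP to ωB97X-D/6-311+G(d,p)//B3LYP-D3(BJ)/def2-SVP the barrier, counted from the reactant at its lowest located minimum, rises by 4.9 kcal/mol; both barriers are in electronic energy in the gas phase. From B3LYP-D3(BJ)/def2-SVP to ωB97X-D/def2-TZVP//B3LYP-D3(BJ)/def2-SVP the barrier, counted from the reactant at its lowest located minimum, rises by 6.4 kcal/mol; both barriers are in electronic energy in the gas phase.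

Now I set down the barriers themselves, in the same order of levels. On the geometries optimised at B3LYP-D3(BJ)/def2-SVP, the saddle point's and those of the minima on both sides, the barrier in electronic energy above the reactant at its lowest located minimum in the gas phase comes to 30.2 kcal/mol at B3LYP-D3(BJ)/def2-SVP, 28.8 kcal/mol at B3LYP-D3(BJ)/6-31G(d), 37.7 kcal/mol at M06-2X/6-311+G(d,p), 39.1 kcal/mol at M06-2X/def2-TZVP, 35.1 kcal/mol at ωB97X-D/6-311+G(d,p) and 36.6 kcal/mol at ωB97X-D/def2-TZVP.

Now the reaction energies, level by level. The step shows a reaction energy that comes to -13.5 kcal/mol between the reactant and the product, each at its lowest located minimum, in electronic energy at B3LYP-D3(BJ)/def2-SVP in the gas phase. Next comes a reaction energy that comes to -14.8 kcal/mol between the reactant and the product, each at its lowest located minimum, in electronic energy at B3LYP-D3(BJ)/6-31G(d)//B3LYP-D3(BJ)/def2-SVP in the gas phase. I write down a reaction energy that comes to -14.9 kcal/mol between the reactant and the product, each at its lowest located minimum, in electronic energy at M06-2X/6-311+G(d,p)//B3LYP-D3(BJ)/def2-SVP in the gas phase. Then I have a reaction energy that comes to -12.5 kcal/mol between the reactant and the product, each at its lowest located minimum, in electronic energy at M06-2X/def2-TZVP//B3LYP-D3(BJ)/def2-SVP in the gas phase. I add a reaction energy that comes to -17.7 kcal/mol between the reactant and the product, each at its lowest located minimum, in electronic energy at ωB97X-D/6-311+G(d,p)//B3LYP-D3(BJ)/def2-SVP in the gas phase. My list ends with a reaction energy that comes to -15.8 kcal/mol between the reactant and the product, each at its lowest located minimum, in electronic energy at ωB97X-D/def2-TZVP//B3LYP-D3(BJ)/def2-SVP in the gas phase.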